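Let us begin with what the forecaster had in front of it: the structures of the two partners, the list of bonds that change, and the question to be answered. What it lacked was any number from the calculation, so you can sit exactly where it sat. Here is the reaction as drawn: `c1(c(cccc1)Cl)[C@H]1[N:7](C)[C@@H](c2c(cccc2)Cl)[C@@H]2/C(=N/OC)[C@H]1CCC2.[CH2:5]([Cl:9])C(NC)=O>>CNC(=O)[CH2:5][N@@+:7]1(C)[C@H](c2ccccc2Cl)[C@@H]2CCC[C@@H](/C2=N/OC)[C@@H]1c1ccccc1Cl.[Cl-:9]`. The change drawn is a halide displacement at carbon by a tertiary amine.

Look at the substrate. N7 carries a methyl group and is flanked by ring carbons, and each of those ring carbons bears an ortho-chlorophenyl group. In the chloroacetamide, C5 is a methylene carbon bonded to Cl9 and to the amide carbonyl carbon. N7-C5 forms and C5-Cl9 breaks. In the product N7 bears a positive charge, and Cl9 stands alone as chloride.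

What would you conclude from these drawings alone? The forecaster reasoned that two neutral partners forming an ion pair would get no outside help with that charge. The forecaster thought that the amide carbonyl beside C5 should ease the attack and pull the barrier down. The forecaster argued that the aryl-bearing carbons flanking N7 would make the approach to C5 costly and push the barrier up. The forecaster concluded with one figure for the barrier from this balance. The forecaster expected C5-Cl9 to be stretched at the saddle point. The forecaster expected N7-C5 to stay somewhat long there because of that difficult approach.

Now you can turn to the calculation. Energies and geometries rest on a neural network potential named OrbMol v2. The scale is gas-phase free energy (1 atm, 298 K, low modes treated after Grimme), from the complex of both partners, if nothing else is said.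

So how high does the barrier lie? The calculation arrives at a barrier that comes to 42.8 kcal/mol. The blind forecast of 27.0 kcal/mol for the barrier was 15.8 kcal/mol too low. The path started from a single initial conformer.

What do the two bonds look like at the transition state? GFN2-xTB yielded the Wiberg bond orders and the charges. There you find a bond order of 0.44 for N7-C5 at the saddle, beside a bond order of 0.41 for C5-Cl9.

Now the lengths, one bond at a time. Take the bond to chlorine. The reactant shows a C5-Cl9 separation of 1.79 Å at the reactant end of the path, and the saddle point shows C5-Cl9 of length 2.42 Å at the saddle. The guess of 2.32 Å for C5-Cl9 was 0.10 Å too short.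

And the bond to nitrogen? The product has N7-C5 at 1.52 Å at the end of the path, and the saddle point has N7-C5 of length 1.97 Å at the transition state. The forecast of 2.02 Å for N7-C5 ended up 0.05 Å too long. The potential stands in for ωB97M-V with def2-TZVPD.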